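I start with what the forecaster could see. It had the two structures, the list of bonds that change, the method and the question. It had no number from the calculation. I put myself in the same seat and read the drawing.

The reactant is `N[c:7]1[cH:4][nH:1][c:8](=O)[nH:3]1`, a ring of five atoms. N3 carries H3. C8 carries the carbonyl oxygen and sits between N3 and N1. C7 bears the amino group and is joined to C4. The product is `[H]/[N:1]=[CH:4]/[C:7](N)=[N:3]\[CH:8]=O`, an open chain. So three things must happen. N3-H3 breaks. C8-H3 forms. N1-C8 breaks, and that opens the ring. H3 moves from N3 to the carbon next door. C8 ends as a formyl carbon still held by N3. N1 ends as an imine nitrogen on C4.

Now the forecaster's reasoning. The forecaster pictured a shift of hydrogen between two neighbouring atoms, coupled to the cleavage of a ring bond in one motion. It reasoned that such a shift would pass through a tight three-centre arrangement and should be costly. It reasoned that the stabilisation of the ring would be given up in the same step. The forecaster thought that the amino group and the carbonyl oxygen could help somewhat, but it judged that this help would not make the passage cheap. From that it guessed its barrier.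

Then the look of the saddle point. The forecaster assumed that the reaction would run strongly uphill, since it held that a stabilised ring would become an open chain. It concluded that the transition state should resemble the product. It expected N1-C8 to be already long there. It expected H3 to be past the middle of its transfer, with N3-H3 stretched.

I turn to the geometry. At the start the calculation gives N3-H3 measuring 1.01 Å at the reactant end of the path and N1-C8 measuring 1.38 Å. At the saddle point it gives 1.27 Å for C8-H3 and 1.57 Å for N3-H3 and 1.47 Å for N1-C8 at the transition state. The new bond ends with C8-H3 measuring 1.12 Å at the product end of the path.

How far has each bond gone? I need a yardstick: the bond orders are of Wiberg's kind, in the IAO basis and the charges are IAO charges, at B3LYP-D3(BJ)/def2-SVP. By that yardstick N3-H3 stands at 74% of its change in bond order at the transition state. Next, C8-H3 stands at 57% of its change in bond order. For the ring bond, N1-C8 stands at 22% of its change in bond order. The two breaking bonds can be set side by side: the bond order of N1-C8 at the transition state, 0.89, is larger than that of N3-H3, 0.24. As for the sequence, along the path N1-C8 lags behind N3-H3, and along the path C8-H3 changes before N1-C8. Still, along the path the bonds change in one stage. Over all three, on average the three forming and breaking bonds stand at 51% of their change in bond order at the transition state.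

What of the ring bonds that are only reshuffled? The calculation gives a bond order of 1.41 for C7-N3, a bond order of 1.36 for C4-N1 and a bond order of 1.32 for C7-C4.

A look at the moving hydrogen. The calculation puts a charge of 0.28 e on H3 at the reactant end of the path and then a charge of 0.17 e on H3 at the transition state.

Now I need energies, and a convention for them: unless something else is named, an energy here is an electronic energy at ωB97M-V/def2-TZVP on geometries from B3LYP-D3(BJ)/def2-SVP in the gas phase, and a barrier is counted from the minimum at the reactant end of the path. For the climb the calculation gives a barrier of 74.2 kcal/mol in electronic energy above the minimum at the reactant end of the path at ωB97M-V/def2-TZVP//B3LYP-D3(BJ)/def2-SVP in the gas phase. Across the whole step it gives a reaction energy of 29.8 kcal/mol in electronic energy between the minima at the two ends of the path at ωB97M-V/def2-TZVP//B3LYP-D3(BJ)/def2-SVP in the gas phase.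

The guesses, one at a time. On the height: the blind forecast of 74.0 kcal/mol for the barrier in electronic energy above the minimum at the reactant end of the path at ωB97M-V/def2-TZVP//B3LYP-D3(BJ)/def2-SVP in the gas phase came out 0.2 kcal/mol too low, which counts as a hit. On the bond from nitrogen to the moving hydrogen: the blind forecast of 1.35 Å for N3-H3 at the transition state came out 0.22 Å too short. On the bond that opens the ring: the forecast of 2.00 Å for N1-C8 came out 0.53 Å too long. On the place of the saddle point: the blind forecast that the transition state would be late does not hold: this is a central transition state.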